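Let us start with what the forecaster could see, and what not. On the board it had the two drawn structures, the reactant `COC/[CH:1]=[CH:7]/[O:6][CH2:2]/[CH:4]=[CH:9]/C` and the product `COC[C@H:1]([C@@H:9](C)[CH:4]=[CH2:2])[CH:7]=[O:6]`, the list of bonds that change, and the shape asked about. It had no energy, no distance and no bond order from any calculation.

We can read the drawings ourselves. Six atoms take part: C1, C7, O6, C2, C4 and C9. C1-C9 forms, and O6-C2 breaks. C7-O6 rises to a double bond, and so C7 ends up as the carbon of an aldehyde. C2-C4 rises to a double bond, and C2 becomes a terminal methylene end. C1-C7 drops to a single bond, and C4-C9 drops to a single bond. C1 carries the methoxymethyl group and C9 carries a methyl group. At the transition state the reacting atoms form a ring of six atoms, a chair.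

Now the reasoning from the structures alone. The forecaster reasoned that a carbon-carbon pi bond is traded for a stronger carbonyl pi bond, and it reasoned that this driving force would push the transition state toward the reactant side. The forecaster thought that the groups on C1 and C9 would lengthen the forming bond. It expected the methyl group on C9 to steady positive character on the allyl part as the carbon-oxygen bond stretches. For the barrier the forecaster pictured a thermally accessible but not fast rearrangement, and it expected the methyl group and the dispersion correction to take something off. For the geometry it expected a stretched carbon-oxygen bond and a long carbon-carbon contact. The forecaster judged that bond breaking would run further than bond making, and it concluded that the transition state should be central.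

We turn to the calculation, geometry before energy. The new carbon-carbon contact comes up on the board, and the optimised saddle point has a C1-C9 distance of 2.40 Å at the transition state. For this contact, the forecast of 2.30 Å for C1-C9 is 0.10 Å shorter than the calculated value and counts as a hit. The ether bond starts from an O6-C2 distance of 1.43 Å at the reactant end of the path, and we find an O6-C2 distance of 2.02 Å at the transition state. The forecast of 1.95 Å for O6-C2 is 0.07 Å shorter than the calculated value and counts as a hit.

How high is the climb? A word on conventions is needed here: what follows is electronic energy at B3LYP-D3(BJ)/def2-TZVP on geometries from B3LYP-D3(BJ)/def2-SVP in the gas phase wherever nothing else is named, with each barrier counted from the minimum at the reactant end of the path. The calculation gives a barrier of 25.5 kcal/mol in electronic energy above the minimum at the reactant end of the path at B3LYP-D3(BJ)/def2-TZVP//B3LYP-D3(BJ)/def2-SVP in the gas phase. Set against that number, the blind forecast of 27.0 kcal/mol for the barrier in electronic energy above the minimum at the reactant end of the path at B3LYP-D3(BJ)/def2-TZVP//B3LYP-D3(BJ)/def2-SVP in the gas phase lies 1.5 kcal/mol over the calculated value and counts as a hit.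

What remains is how far along the saddle point lies. We need one definition: the bond orders are of Wiberg's kind, in the IAO basis and the charges are IAO charges, at B3LYP-D3(BJ)/def2-SVP. For the two sigma bonds, C1-C9 has covered 32% of the way to its product bond order at the transition state, and O6-C2 has covered 62% of the way to its product bond order. We also note that on average the two forming and breaking bonds stand at 47% of their change in bond order. On the position along the path: the blind forecast that the transition state would be central holds: this is a central transition state.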